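`C/[N:2]=[CH:5]/[CH:7]=[C:4](/[N+](=O)[O-])[CH3:9]>>C[NH:2]/[CH:5]=[CH:7]\[C:4]([N+](=O)[O-])=[CH2:9]`

`C/[N:2]=[CH:5]/[CH:7]=[C:4](/c1cccc([N+](=O)[O-])c1)[CH3:9]>>C[NH:2]/[CH:5]=[CH:7]\[C:4](c1cccc([N+](=O)[O-])c1)=[CH2:9]`

The pair shown is made of two reactions of a single class: each time, from left to right as drawn, a [1,5] sigmatropic shift of hydrogen from a methyl group, cis to the imine carbon and facing the lone pair of nitrogen, to the nitrogen of a 1-azadiene, giving a dienamine.

Both reactions involve the same chain of five heavy atoms, N2, C5, C7, C4 and C9, with a methyl group on N2 and with H9 as the atom that changes its partner. On the left-hand side of each stands an azadiene: N2 is doubly bonded to C5, C7 is doubly bonded to C4, and C9 is a methyl carbon on C4 that carries H9. On the right-hand side of each stands a dienamine: N2 bears the former H9 beside its methyl group, and C9 is a terminal methylene carbon. In both members the H9-N2 bond is new on the right-hand side, and the H9-C9 bond is gone from it. C9-C4 and C7-C5 are single bonds on the left-hand side and double bonds on the right-hand side; C4-C7 and C5-N2 are double bonds on the left-hand side and single bonds on the right-hand side. The one group that is changed stands on C4 on both sides of both reactions, and C4 is itself an atom whose bonds change, next to C9 and C7. In the nitro member, the nitrogen of the nitro group is bonded directly to C4. In the 3-nitrophenyl member, C4 carries a carbon of a benzene ring, and one ring carbon lies between that carbon and the ring carbon that bears the nitro group.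

Reactants and products keep the structures optimised at B3LYP-D3(BJ)/def2-SVP, at whichever level their energy is computed; a difference of 1.0 kcal/mol or less is too close to call; above that, the lower reaction energy is the more negative or less positive one; either member's reaction energy is a difference between the reactant and the product, each at its lowest located minimum: right-hand side less left-hand side; gas phase and electronic energy are common to the four reaction energies.

The nitro member's reaction energy at B3LYP-D3(BJ)/def2-SVP amounts to 2.7 kcal/mol, the 3-nitrophenyl member's to 2.0 kcal/mol: a difference of 0.7 kcal/mol, too close to call.

For the reaction energy at B3LYP-D3(BJ)/def2-TZVP the calculation returns 4.8 kcal/mol for the nitro member and 1.7 kcal/mol for the 3-nitrophenyl member; the 3-nitrophenyl member's reaction energy is the lower of the two, by 3.1 kcal/mol.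

On paper, the 3-nitrophenyl member's reaction forwards and the nitro member's backwards add up to an exchange, whose energy is the 3-nitrophenyl member's reaction energy less the nitro member's.

The shifts from B3LYP-D3(BJ)/def2-SVP to B3LYP-D3(BJ)/def2-TZVP are +2.1 kcal/mol (the nitro member) and -0.3 kcal/mol (the 3-nitrophenyl member); that takes the difference from -0.7 kcal/mol to -3.1 kcal/mol: a change of 2.4 kcal/mol.

From 134 reactions of this class 161 pairs were formed and counted: a reaction energy shifts by 0.4 kcal/mol in the median, a difference by 0.4 kcal/mol (sizes only); eight in ten differences change by 1.1 kcal/mol at most; a lower member can be named at B3LYP-D3(BJ)/def2-SVP in 106 pairs: at B3LYP-D3(BJ)/def2-TZVP the same member is lower in 95, the other in none, and the call is too close in 11; this pair is one of the pairs counted for the class.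

Looking ahead to the next pair of this class, the difference at B3LYP-D3(BJ)/def2-SVP serves as the estimate at B3LYP-D3(BJ)/def2-TZVP, to within 1.1 kcal/mol eight times out of ten; the ranking is kept in 95 of 106 ranked pairs; for a single reaction energy the median shift, 0.4 kcal/mol, is not above the 0.4 kcal/mol by which a difference changes; whether either level is right in itself, these counts do not say.

Held against that rule, this pair's difference changes by 2.4 kcal/mol, outside the rule's 1.1 kcal/mol; the call is too close at B3LYP-D3(BJ)/def2-SVP; at B3LYP-D3(BJ)/def2-TZVP the lower reaction energy belongs to the 3-nitrophenyl member.

How often such an estimate holds was counted on some computed cases of the class; for further cases it may hold less often.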